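`O[CH:7]1[O:6][CH2:5][CH2:1]1`

A hydroxyl group sits on C7, one of the reacting atoms, in the step `O[CH:7]1[O:6][CH2:5][CH2:1]1>>O[CH:7]=[CH2:1].[O:6]=[CH2:5]`. A carbon-carbon bond breaks, a carbon-oxygen bond breaks, a carbon-carbon single bond becomes a double bond and a carbon-oxygen single bond becomes a double bond: this pattern the step shares with the other members of its class, steps that start from one molecule, all from two public data sets, all recomputed alike. The class takes in which changing bonds share an atom and leaves out all else in a structure; in size the members go up to 9 non-hydrogen atoms.

The reactant `O[CH:7]1[CH2:1][CH2:5][O:6]1` is a saturated ring of four atoms, running C7, O6, C5, C1 and back to C7. C7 is the ring carbon joined to two oxygens, the ring oxygen O6 and the hydroxyl oxygen, and it carries one hydrogen. C5 and C1 are methylene groups bonded to each other, and neither bears a substituent. O6 bridges C7 and C5. The ring comes apart at two bonds that share no atom: C5-C1 breaks and C7-O6 breaks. C7-C1 rises to a double bond, and C5-O6 rises to a double bond. At the saddle point the reacting atoms form a ring of four atoms. One molecule gives two. The enol `[CH2:1]=[CH:7]O` has C7 bearing the hydroxyl group and one hydrogen, with C1 as its methylene end. Formaldehyde, `[CH2:5]=[O:6]`, has C5 bearing two hydrogens and O6 as its carbonyl oxygen.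

On geometries from B3LYP-D3(BJ)/def2-SVP throughout: electronic energies in the gas phase, with barriers from the minimum at the reactant end of the path. The barrier of this step: 55.7 kcal/mol at B3LYP-D3(BJ)/def2-SVP; 57.8 kcal/mol at ωB97M-V/def2-TZVP; the move, +2.1 kcal/mol. For that change the class's median is +3.8 kcal/mol over 99 steps computed alike; eight of ten lie between +1.7 kcal/mol and +5.4 kcal/mol; this step lies inside that span. The barrier at B3LYP-D3(BJ)/def2-SVP with the class's median added came within 2.1 kcal/mol of the barrier at ωB97M-V/def2-TZVP in eight of ten or more of these steps: allow for as much on a next step of the class. Left as it stands, this step's 55.7 kcal/mol at B3LYP-D3(BJ)/def2-SVP lies 2.1 kcal/mol from its barrier at ωB97M-V/def2-TZVP; adding the median gives 59.5 kcal/mol and leaves 1.7 kcal/mol: within the allowance. This step is one of the 99 steps counted.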